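`c1ccc(/[CH:1]=[CH:2]\[CH:9]=[CH:4]/[CH:3]=[CH2:5])cc1`

Question: what does exchanging the phenyl group on C1 for a cyano group do to the barrier of the ring closure of this triene?

Both members are an open chain of six carbons that closes to a six-membered ring: `c1ccc(/[CH:1]=[CH:2]\[CH:9]=[CH:4]/[CH:3]=[CH2:5])cc1>>c1ccc([C@@H:1]2[CH2:5][CH:3]=[CH:4][CH:9]=[CH:2]2)cc1` for the phenyl member and `N#C/[CH:1]=[CH:2]\[CH:9]=[CH:4]/[CH:3]=[CH2:5]>>N#C[C@@H:1]1[CH2:5][CH:3]=[CH:4][CH:9]=[CH:2]1` for the cyano member. C5-C1 is the new bond, joining the two ends of the chain. C5-C3, C4-C9 and C2-C1 each drop to a single bond. C3-C4 and C9-C2 each rise to a double bond. The group that varies sits on C1 itself, an atom that gains a bond and has four single bonds in the product.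

The forecaster reasoned that either group is conjugated with the chain in the reactant and that this conjugation would be given up on the way to a saturated C1. It thought that the phenyl ring would profit more from the conjugation and would therefore give up more. The forecaster pictured the phenyl ring as the group that would be in the way when C1 turns toward C5. It expected the cyano group to polarise the forming bond and to stabilise the transition state somewhat. The forecaster expected the cyano member to have the lower barrier, and it expected the gap between the two to be small.

For what follows, energies are given in electronic energy at ωB97M-V/def2-TZVP//B3LYP-D3(BJ)/def2-SVP in the gas phase, unless something else is named, and a barrier is counted from the reactant at its lowest located minimum. On the order of the two members, the blind forecast that the cyano member would have the lower barrier does not hold: the barrier in electronic energy above the reactant at its lowest located minimum at ωB97M-V/def2-TZVP//B3LYP-D3(BJ)/def2-SVP in the gas phase for the phenyl member, 32.7 kcal/mol, is lower than that for the cyano member, 34.0 kcal/mol. Going from one member to the other, the barrier in electronic energy above the reactant at its lowest located minimum at ωB97M-V/def2-TZVP//B3LYP-D3(BJ)/def2-SVP in the gas phase of the cyano member lies 1.3 kcal/mol above that of the phenyl member. The blind forecast of 1.5 kcal/mol for the gap by which the cyano member would lie below the other, both barriers taken in electronic energy above the reactant at its lowest located minimum at ωB97M-V/def2-TZVP//B3LYP-D3(BJ)/def2-SVP in the gas phase, came out 2.8 kcal/mol too large.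

Next comes the transition state, and C5-C1 is the bond to ask about; bond orders are Wiberg bond orders in the IAO basis, at B3LYP-D3(BJ)/def2-SVP. In the optimised structures, the share of its change in bond order that C5-C1 has made at the transition state of the phenyl member, 39%, and that at the transition state of the cyano member, 40%, are about the same. By the calculation, the transition state is early in both members. As to where the step ends, the reaction energy in electronic energy between the separate, relaxed molecules of the two sides at ωB97M-V/def2-TZVP//B3LYP-D3(BJ)/def2-SVP in the gas phase for the cyano member, -16.5 kcal/mol, is higher than that for the phenyl member, -17.7 kcal/mol. With the energies taken from the geometry's own method, the barrier in electronic energy above the reactant at its lowest located minimum at B3LYP-D3(BJ)/def2-SVP in the gas phase for the phenyl member, 30.8 kcal/mol, is lower than that for the cyano member, 32.6 kcal/mol.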